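What sits at the reacting atoms, as drawn? Take `c1ccc(-[c:7]2nc[cH:2][n:3][n:4]2)cc1`: C7 carries a phenyl group and has N4 as a ring neighbour, while C2 carries a hydrogen and has N3 as a ring neighbour. Now take `FC(F)(F)[C:6]#[CH:9]`: C6 carries a trifluoromethyl group, C9 carries a hydrogen, and a triple bond joins these two carbons. Written as one step, the reaction is `c1ccc(-[c:7]2nc[cH:2][n:3][n:4]2)cc1.FC(F)(F)[C:6]#[CH:9]>>FC(F)(F)[c:6]1[cH:2]cn[c:7](-c2ccccc2)[cH:9]1.[N:3]#[N:4]`. The step drawn here, read from left to right, is a Diels-Alder reaction of a triazine or pyridazine with an alkyne in which dinitrogen leaves in the same kinetic step. From the saddle point the path followed at this level leads down to the aromatic ring and dinitrogen and passes the bicyclic adduct's geometry without stopping at a minimum.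

What are you looking at on the left? The triazine is a ring of six atoms, three of them nitrogen, with the phenyl group as its one substituent. Its partner is an alkyne with a hydrogen at one end and the trifluoromethyl group at the other. And on the right? One product is a pyridine, a ring of six atoms with one nitrogen, and it bears both the phenyl group and the trifluoromethyl group. The other product is dinitrogen.

Which bonds are new? C7-C9 forms and C2-C6 forms. Which are gone? C7-N4 breaks and N3-C2 breaks. N3 and N4 are then out of the ring, and N4-N3 is the triple bond of dinitrogen. C9-C6, a triple bond in the alkyne, is a ring bond in the pyridine, where C9 stands between C7 and C6. Where does the pyridine nitrogen come from? It is the unlabelled ring nitrogen of the triazine, bonded to C7 on both sides of the arrow.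

The geometries come from B3LYP-D3(BJ)/def2-SVP and stay the same at both levels; the comparison is of electronic energies in the gas phase; a reaction energy is the difference between the separate, relaxed molecules of the two sides. From B3LYP-D3(BJ)/def2-SVP to ωB97M-V/def2-TZVP this step's reaction energy goes from -103.3 kcal/mol to -105.6 kcal/mol; the shift is -2.3 kcal/mol. Over 156 counted steps of this class, the median shift is -2.1 kcal/mol and eight of ten fall between -3.2 kcal/mol and -1.1 kcal/mol; this step is among those counted and lies inside that span. For a further step in this class, the reaction energy at ωB97M-V/def2-TZVP is estimated as the one at B3LYP-D3(BJ)/def2-SVP less 2.1 kcal/mol; 1.1 kcal/mol is the margin (how far that span reaches from its median); the margin is on the shift between the two levels alone, not on how accurate either level is. This step by the rule: -103.3 kcal/mol less 2.1 kcal/mol comes to -105.4 kcal/mol; the value computed at ωB97M-V/def2-TZVP is -105.6 kcal/mol; the difference, 0.2 kcal/mol, is inside the margin.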